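`FC(F)(F)[C:2]#[CH:5].c1ccc2c(c1)O[BH:3]O2`

Note to self, on one saddle point and its several barriers. On the alkyne, C2 carries the trifluoromethyl group and C5 is the terminal carbon with its own hydrogen. B3 carries H3 and two oxygens. The borane's ring has five members and shares an edge with a benzene ring. The whole step as drawn: `FC(F)(F)[C:2]#[CH:5].c1ccc2c(c1)O[BH:3]O2>>FC(F)(F)/[CH:2]=[CH:5]/[B:3]1Oc2ccccc2O1`. As drawn, from left to right, this step is a hydroboration of an alkyne by a free monomeric borane, boron and hydrogen adding to one side over four centres. Two bonds form, C5-B3 and C2-H3, and B3-H3 breaks. The triple bond of the alkyne is drawn as a double bond in the product.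

How high is the saddle point between these two ends? Which kind of energy is meant when somebody just says "the barrier"? And counted from where?

For these notes, energies are given in electronic energy at ωB97M-V/def2-TZVP//B3LYP-D3(BJ)/def2-SVP in the gas phase and a barrier is counted from the separated molecules, unless something else is named. The calculation opens the count with a barrier that comes to 34.4 kcal/mol above the separated molecules, in electronic energy at ωB97M-V/def2-TZVP//B3LYP-D3(BJ)/def2-SVP in the gas phase. With zero-point motion included, the saddle point stands at a barrier that comes to 34.0 kcal/mol above the separated molecules, in electronic energy with zero-point energy at ωB97M-V/def2-TZVP//B3LYP-D3(BJ)/def2-SVP in the gas phase.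

The enthalpy of activation is the heat taken up at constant pressure in going from the reactants to the transition state. For this step that kind of energy brings a barrier that comes to 33.9 kcal/mol above the separated molecules, in enthalpy at ωB97M-V/def2-TZVP//B3LYP-D3(BJ)/def2-SVP in the gas phase.

Free energy is the next kind, and here the step has a barrier that comes to 44.9 kcal/mol above the separated molecules, in free energy (harmonic, 1 atm) at ωB97M-V/def2-TZVP//B3LYP-D3(BJ)/def2-SVP in the gas phase. The treatment of low modes is the next choice, and it brings a barrier that comes to 46.2 kcal/mol above the separated molecules, in free energy (low modes after Grimme, 1 atm) at ωB97M-V/def2-TZVP//B3LYP-D3(BJ)/def2-SVP in the gas phase. The standard state is the remaining choice. On the harmonic treatment the other standard state brings a barrier that comes to 43.0 kcal/mol above the separated molecules, in free energy (harmonic, 1 M) at ωB97M-V/def2-TZVP//B3LYP-D3(BJ)/def2-SVP in the gas phase. With the low modes treated after Grimme it brings a barrier that comes to 44.3 kcal/mol above the separated molecules, in free energy (low modes after Grimme, 1 M) at ωB97M-V/def2-TZVP//B3LYP-D3(BJ)/def2-SVP in the gas phase.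

Every number so far starts from the separated molecules. With the other zero, the saddle point stands at a barrier that comes to 39.1 kcal/mol above the complex of the two partners, in electronic energy at ωB97M-V/def2-TZVP//B3LYP-D3(BJ)/def2-SVP in the gas phase. The same zero with low modes after Grimme brings a barrier that comes to 39.7 kcal/mol above the complex of the two partners, in free energy (low modes after Grimme, 1 atm) at ωB97M-V/def2-TZVP//B3LYP-D3(BJ)/def2-SVP in the gas phase.

How far apart do the two zeros lie? Counted from the complex of the two partners the barrier in electronic energy at B3LYP-D3(BJ)/def2-SVP in the gas phase is 6.4 kcal/mol higher than counted from the separated molecules. Keep basis-set superposition in mind: with a double-zeta basis, partners that sit close use each other's basis functions, so the complex and the saddle point both come out a few kcal/mol too low relative to the separated molecules.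

Where does the step lead? The step has a -54.6 kcal/mol reaction energy between the minima at the two ends of the path, in electronic energy at B3LYP-D3(BJ)/def2-SVP in the gas phase. The path closes with a -52.7 kcal/mol reaction energy between the minima at the two ends of the path, in electronic energy at ωB97M-V/def2-TZVP//B3LYP-D3(BJ)/def2-SVP in the gas phase.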